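The reactant `C/[CH:1]=[CH:3]/[CH2:7][O:9]/[CH:6]=[CH:4]/c1cccc(Cl)c1` carries a methyl group on C1 and a meta-chlorophenyl group on C4. C1 is doubly bonded to C3, and C3 is joined to the methylene carbon C7. C7 is bonded to O9, and O9 is bonded to C6, which is doubly bonded to C4. So the six atoms C1, C3, C7, O9, C6 and C4 form an open chain with a double bond at each end and O9-C7 as its middle bond.

The step as drawn is `C/[CH:1]=[CH:3]/[CH2:7][O:9]/[CH:6]=[CH:4]/c1cccc(Cl)c1>>C[C@@H:1]([CH:3]=[CH2:7])[C@H:4](c1cccc(Cl)c1)[CH:6]=[O:9]`. C4-C1 forms and O9-C7 breaks. C6-O9 rises to a double bond, giving the aldehyde group, and C7-C3 rises to a double bond, giving a terminal vinyl group. C4-C6 drops to a single bond, and so does C3-C1. In the product, C1 bears the methyl group and C4 bears the aryl group; the two carbons are neighbours, and both are drawn as stereocentres.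

As drawn, from left to right, this step is a Claisen-type [3,3]-sigmatropic rearrangement of an allyl vinyl or allyl aryl ether, sulfide or amine.

The forecaster reasoned that the boat arrangement of the six reacting atoms should cost energy against a chair. It reasoned that the aryl group on C4 should lower the barrier somewhat by stabilizing that carbon at the transition state. The forecaster thought that the methyl group on C1 should slightly oppose bond formation there. The forecaster judged that the chlorine should matter little. The forecaster reasoned that the carbon-oxygen bond would be the weaker one, so O9-C7 should change before C4-C1. The transition state should be central, and the path should run in a single stage.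

For the path itself, what follows is electronic energy at B3LYP-D3(BJ)/def2-SVP in the gas phase, with each barrier counted from the minimum at the reactant end of the path, wherever nothing else is named. This step's numbers are for its boat transition state, which lies above the chair. Charges are IAO charges and bond orders are Wiberg bond orders in the IAO basis.

Take the bonds C4-C1 and O9-C7: 2% of the way along the stretch of the path in which the bonds change, the electronic energy at B3LYP-D3(BJ)/def2-SVP in the gas phase lies 14.6 kcal/mol above the minimum at the reactant end of the path; C4-C1 measures 2.77 Å (bond order 0.02), O9-C7 measures 1.52 Å (0.84).

Where does the transition state lie? 40% of the stretch of the path in which the bonds change lies before the transition state. The blind forecast that the transition state would be central holds: judged by how far the bond changes have come at the transition state, 46% on average (under 40% early, over 60% late), the transition state is central; the per cent of the stretch says where it lies on the way, which is another measure.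

How high is the saddle point? The calculation gives a barrier of 33.7 kcal/mol in electronic energy above the minimum at the reactant end of the path at ωB97M-V/def2-TZVP//B3LYP-D3(BJ)/def2-SVP in the gas phase. Right beside it stands a barrier of 26.8 kcal/mol in electronic energy above the minimum at the reactant end of the path at B3LYP-D3(BJ)/def2-SVP in the gas phase. The blind forecast of 34.0 kcal/mol for the barrier in electronic energy above the minimum at the reactant end of the path at B3LYP-D3(BJ)/def2-SVP in the gas phase lies 7.2 kcal/mol over the calculated value.

Do C4-C1 and O9-C7 change together or one after the other? O9-C7 has made half of its change by 29% of the stretch of the path in which the bonds change, and C4-C1 has made half of its change by 63% of that stretch. At the saddle point, O9-C7 is further along than C4-C1 at the transition state. On the sequence of the two bonds, the blind forecast that O9-C7 would change before C4-C1 along the path holds: along the path C4-C1 lags behind O9-C7.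

How many stages does the path have? The forecast that the path would run in one stage holds: the path has a single stage.

Look again at C4-C1 and O9-C7: 97% of the way along the stretch of the path in which the bonds change, the electronic energy at B3LYP-D3(BJ)/def2-SVP in the gas phase lies 6.6 kcal/mol above the minimum at the reactant end of the path; C4-C1 measures 1.73 Å (bond order 0.85), O9-C7 measures 2.62 Å (0.01).

The path goes on beyond the point at 97% of that stretch: the energy there is still 17.3 kcal/mol above the minimum at the product end of the path. The step has a -10.7 kcal/mol reaction energy in electronic energy between the minima at the two ends of the path at B3LYP-D3(BJ)/def2-SVP in the gas phase.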